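`C[C:1](C)=[C:9]=O.C[C:6]#[C:4]c1ccco1>>C[C:1]1(C)[C:9](=O)[C:4](c2ccco2)=[C:6]1C`

`C[C:1](C)=[C:9]=O.C[C:6]#[C:4]C#N>>C[C:1]1(C)[C:9](=O)[C:4](C#N)=[C:6]1C`

The pair shown is made of two reactions of a single class: from left to right as drawn, a [2+2] cycloaddition of a ketene with an alkyne to a cyclobutenone each time.

One group separates the two reactions: C4 bears a 2-furyl group in the 2-furyl member and a cyano group in the cyano member. The left-hand side of each reaction holds two separate molecules. One is a ketene, in which C1 carries two methyl groups and is double-bonded to C9. The other is an alkyne, in which a triple bond joins C4 to C6 and C6 carries a methyl group. The right-hand side of each reaction holds one molecule, a cyclobutenone with a four-membered ring. In both members the right-hand side has two bonds that the left-hand side does not have: C1-C6 forms, and C9-C4 forms. No bond between two atoms is gone, but C1-C9 drops to a single bond and C4-C6 drops from a triple to a double bond. The ring holds C1, C9, C4 and C6 in that order. The changed group is bonded directly to C4, an atom whose bonds change. On the left-hand side, C4 is an alkyne carbon. On the right-hand side, C4 is a ring carbon, double-bonded to C6 and singly bonded to the carbonyl carbon C9.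

The structures of reactants and products were optimised once, at B3LYP-D3(BJ)/def2-SVP, and their harmonic frequencies come from that level too; what is compared throughout is the reaction energy at B3LYP-D3(BJ)/def2-SVP in the gas phase; which member has the lower, that is the more negative, reaction energy is said only for differences above 1.0 kcal/mol; one definition serves both members: right-hand side less left-hand side, taken between the separate, relaxed molecules of the two sides; the conditions behind a free energy are an ideal gas at 1 atm for each molecule, and 298.15 K; a product that is one molecule has less free motion than the two reactants had, and only the free energy counts that loss of entropy.

In electronic energy the reaction energy of the 2-furyl member is -49.5 kcal/mol and that of the cyano member -44.3 kcal/mol, so that the 2-furyl member lies 5.2 kcal/mol lower.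

In free energy, -32.0 kcal/mol is computed as the reaction energy of the 2-furyl member, -28.9 kcal/mol as that of the cyano member: the 2-furyl member is lower in reaction energy by 3.1 kcal/mol.

The cyano member's reaction energy less the 2-furyl member's equals the energy of an exchange on paper, in which the cyano member's reaction runs forwards and the 2-furyl member's backwards.

Between electronic energy and free energy the shifts in reaction energy are +17.5 kcal/mol for the 2-furyl member, +15.4 kcal/mol for the cyano member; the difference was +5.2 kcal/mol and becomes +3.1 kcal/mol: a change of 2.1 kcal/mol.

Within the class (63 counted pairs from 55 reactions), one reaction energy shifts by 15.6 kcal/mol and a pair's difference by 0.6 kcal/mol (median sizes); in eight pairs out of ten the difference changes by 1.5 kcal/mol at most; a lower member can be named in electronic energy in 57 pairs: in free energy the same member is lower in 54, the other in none, and the call is too close in 3; that count includes this pair.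

Given a further pair from this class, the difference in free energy can be put equal to the one in electronic energy, a rule that is off by 1.5 kcal/mol or less eight times out of ten; of the 57 ranked pairs the ranking survives in 54; the 0.6 kcal/mol of a difference compares with 15.6 kcal/mol for a reaction energy on its own: at least double; the 1.5 kcal/mol reflects how the differences scatter, not how accurate the harmonic treatment is.

This pair's own difference changes by 2.1 kcal/mol between the two settings, outside the rule's 1.5 kcal/mol; and the 2-furyl member keeps the lower reaction energy from electronic energy to free energy.

How often such an estimate holds was counted on some computed cases of the class; for further cases it may hold less often.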